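Start with the groups beside the moving bond: each molecule has a methyl group on a benzene ring at one end of that bond, and an aryl ring on a fused core at the other. The first is case A, `COc1cc[c:1](-[c:12]2[n:5](-[c:2]3[c:3]([CH3:4])ccc(C)[cH:7]3)[c:11]3[cH:8]cccc3[n:9]2)[cH:6]c1`, a benzimidazole whose ring nitrogen N5 holds the benzene ring through N5-C2. That benzene ring has a second methyl group on the atom bonded to C7. The second is case B, `CC1(C)OC[C@H](CO[c:19]2nc3ccccc3[c:16](-[c:14]3ccnc[cH:20]3)[c:15]2-[c:13]2[c:17]([CH3:18])ccc[cH:21]2)O1`, a quinoline whose ring carbon C15 holds a benzene ring through C13-C15, and here that ring has only the one methyl group. The step, each time, is a biaryl-type turn through the plane. The two are alike on the benzene side of the bond, and they differ on the core side, with a ring nitrogen at the axis in case A and a ring carbon at the axis in case B. Structures and energies were computed with a neural network potential named OrbMol v2.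

Take case A first, with C12 sitting between the two nitrogens of the imidazole ring. Around N5-C2 of case A, C12 bears an aryl ring, C11 belongs to a fused ring, C3 bears a methyl group and C7 bears a hydrogen. Which atoms pass which during the turn? At the transition state C12 of case A faces C7 and C11 faces C3. The twist of one ring against the other of case A is about 70° before the turn, 15° at the saddle point and about 70° after the turn. Where C12 of case A passes C7, C1···H7 closes to 2.12 Å in the transition structure. Where C11 of case A passes C3, H8···H4 closes to 1.92 Å at the saddle point. N5-C2 of case A goes from 1.43 Å before the turn to 1.45 Å at the saddle point and to 1.43 Å after the turn. The potential approximates ωB97M-V/def2-TZVPD. A turn about C1-C12 of case A comes with the motion. The zero is the starting form, in gas-phase electronic energy. The whole motion meets a 28.8 kcal/mol barrier for case A. One starting conformer of each molecule was followed. End minus start of case A is 0.0 kcal/mol, too little to call one the lower.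

Now case B, where C19 is bonded to the quinoline nitrogen and the aryl ring on C16 is a pyridine. Of the four atoms beside the axis of case B, C17 bears a methyl group, C21 bears a hydrogen, C19 bears an ether oxygen and C16 bears an aryl ring. At the transition state C17 of case B faces C16 and C21 faces C19. The twist of one ring against the other of case B moves from about 85° through 9° at the transition state to about 80°. At the saddle point, where C17 of case B meets C16, H18···C20 is down to 2.48 Å. C16-C14 of case B turns as well on the way. The energy profile of this turn has a saddle point 34.7 kcal/mol above the start for case B. Each molecule has a single computed saddle point here, and more may exist. End minus start of case B comes to 0.2 kcal/mol, and the two count as level. From case A to case B the barrier goes up by 5.9 kcal/mol. Case A carries a methoxy group on its aryl ring, and case B carries a dioxolane ring on its ether chain. These molecules differ in more than the groups next to the axis.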